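`CCC[C@:6](C1CC1)([C:5](=[O:10])[O-:4])[N+:7](=[O:1])[O-:3]`

Notes to self, starting from C6, the carbon that every group here hangs on. As drawn it is a stereocentre with four groups: a propyl chain, a cyclopropyl ring, the carboxylate carbon C5 and the nitro nitrogen N7. C5 holds O10 and O4, with the negative charge drawn on O4. N7 holds O1 and O3, with a positive charge drawn on N7 and a negative charge on O3. The whole reaction as drawn: `CCC[C@:6](C1CC1)([C:5](=[O:10])[O-:4])[N+:7](=[O:1])[O-:3]>>CCC[C:6](C1CC1)=[N+:7]([O-:1])[O-:3].[C:5](=[O:10])=[O:4]`.

As drawn, from left to right, this step is a loss of carbon dioxide from a nitroacetate anion.

Now read the two sides against each other. One bond breaks: C5-C6. O4-C5 rises to a double bond, and C5 leaves with O4 and O10 as neutral carbon dioxide. C5-O10 is drawn double on both sides. On the other fragment, C6-N7 rises to a double bond and N7-O1 drops to a single bond, with a negative charge now drawn on O1. N7-O3 is drawn single on both sides. On the right, C6 holds three groups: the propyl chain, the cyclopropyl ring and N7. Each side carries one net negative charge, and on the right it belongs to the fragment with C6 and N7.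

Conventions for everything below, to keep straight when I come back to this. The setting, unless another is named: electronic energy, B3LYP-D3(BJ)/ma-def2-SVP (with p functions on hydrogen), a conductor-like polarizable continuum model of water, with a barrier measured from the minimum at the reactant end of the path; the geometries were optimised in that medium too. Charges are IAO charges and bond orders are Wiberg bond orders in the IAO basis.

Now the path. The pair of atoms to watch is C5 and C6. 22% of the way along the stretch of the path in which the bonds change, the electronic energy at B3LYP-D3(BJ)/ma-def2-SVP (with p functions on hydrogen) in a conductor-like polarizable continuum model of water lies 4.8 kcal/mol above the minimum at the reactant end of the path; C5-C6 measures 1.71 Å (bond order 0.75).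

By what point on the stretch has C5-C6 gone through the middle of its change? C5-C6 has made half of its change by 54% of the stretch of the path in which the bonds change.

Where does the transition state lie? The transition state is reached at 70% of that stretch.

How far has the bond change come at that point? Judged by how far the bond change has come at the transition state, 72% (under 40% early, over 60% late), the transition state is late; the per cent of the stretch says where it lies on the way, which is another measure.

How high is the transition state? The calculation gives a 13.2 kcal/mol barrier at B3LYP-D3(BJ)/ma-def2-SVP (with p functions on hydrogen) in a conductor-like polarizable continuum model of water, in electronic energy, above the minimum at the reactant end of the path. Beside it stands an 18.4 kcal/mol barrier at ωB97M-V/def2-TZVP//B3LYP-D3(BJ)/ma-def2-SVP (with p functions on hydrogen) in a conductor-like polarizable continuum model of water, in electronic energy, above the minimum at the reactant end of the path.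

The path runs in one stage.

On the other side of the transition state, C5-C6 is again the bond to look at. 96% of the way along the stretch of the path in which the bonds change, the electronic energy at B3LYP-D3(BJ)/ma-def2-SVP (with p functions on hydrogen) in a conductor-like polarizable continuum model of water lies 10.9 kcal/mol above the minimum at the reactant end of the path; C5-C6 measures 2.55 Å (bond order 0.06).

At 96% of that stretch the path is not yet at its end: the energy there lies 4.1 kcal/mol above the minimum at the product end of the path. The calculation puts the step as a whole at a 6.8 kcal/mol reaction energy at B3LYP-D3(BJ)/ma-def2-SVP (with p functions on hydrogen) in a conductor-like polarizable continuum model of water, in electronic energy, between the minima at the two ends of the path.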